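Start with the ring of atoms in which the bonds change, and read it off the reaction as drawn: `C[CH:5]=[N+:2]=[N-:4].CC(C)(C)O[C:1](C)=[CH2:3]>>CC(C)(C)O[C@:1]1(C)[N:4]=[N:2][C@@H:5](C)[CH2:3]1`. At the saddle point the reacting atoms C1, C3, C5, N2 and N4 form a ring of five atoms. What has to happen inside it? Compare the two sides. C5, the carbon of the diazo partner that carries a methyl group, ends up bonded to C3, the methylene end of the alkene, so C5-C3 is a new bond. N4, the terminal nitrogen, ends up bonded to C1, the alkene carbon with the methyl group and the tert-butoxy group, so N4-C1 is the other new bond. C5-N2 drops to a single bond, and C3-C1 drops to a single bond. The step drawn here, read from left to right, is a 1,3-dipolar cycloaddition of a diazo compound to an alkene.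

You now have two questions. How high is the climb to that saddle point, and how far does the number differ from level to level? Before you answer, note where the structures come from. The saddle point and the minima on both sides were optimised at B3LYP-D3(BJ)/def2-SVP, and each other level you meet below is a single point on those geometries. The level is B3LYP-D3(BJ)/def2-SVP in the gas phase, the energies are given in electronic energy and a barrier is counted from the separated molecules, unless something else is named.

So how high is the climb? The calculation gives a 15.6 kcal/mol barrier at B3LYP-D3(BJ)/def2-SVP in the gas phase, in electronic energy, above the separated molecules. And the step as a whole? For that you get a -32.0 kcal/mol reaction energy at B3LYP-D3(BJ)/def2-SVP in the gas phase, in electronic energy, between the separate, relaxed molecules of the two sides.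

Which level comes next? Take the one with the same basis set. Here you find a 24.1 kcal/mol barrier at B3LYP/def2-SVP//B3LYP-D3(BJ)/def2-SVP in the gas phase, in electronic energy, above the separated molecules. The whole step comes to a -24.6 kcal/mol reaction energy at B3LYP/def2-SVP//B3LYP-D3(BJ)/def2-SVP in the gas phase, in electronic energy, between the separate, relaxed molecules of the two sides. With B3LYP-D3(BJ)/def2-SVP as the reference, B3LYP/def2-SVP//B3LYP-D3(BJ)/def2-SVP gives a barrier, counted from the separated molecules, that is 8.5 kcal/mol higher, in electronic energy in the gas phase.

Now change both the functional and the basis set. On those same geometries you have a 17.4 kcal/mol barrier at M06-2X/6-31G(d)//B3LYP-D3(BJ)/def2-SVP in the gas phase, in electronic energy, above the separated molecules. For the whole step you read a -41.7 kcal/mol reaction energy at M06-2X/6-31G(d)//B3LYP-D3(BJ)/def2-SVP in the gas phase, in electronic energy, between the separate, relaxed molecules of the two sides. With B3LYP-D3(BJ)/def2-SVP as the reference, M06-2X/6-31G(d)//B3LYP-D3(BJ)/def2-SVP gives a barrier, counted from the separated molecules, that is 1.8 kcal/mol higher, in electronic energy in the gas phase.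

One level remains, with another functional and a third basis set. What does it give? You get a 21.6 kcal/mol barrier at ωB97X-D/def2-TZVP//B3LYP-D3(BJ)/def2-SVP in the gas phase, in electronic energy, above the separated molecules. The whole step stands at a -35.2 kcal/mol reaction energy at ωB97X-D/def2-TZVP//B3LYP-D3(BJ)/def2-SVP in the gas phase, in electronic energy, between the separate, relaxed molecules of the two sides. With B3LYP-D3(BJ)/def2-SVP as the reference, ωB97X-D/def2-TZVP//B3LYP-D3(BJ)/def2-SVP gives a barrier, counted from the separated molecules, that is 6.0 kcal/mol higher, in electronic energy in the gas phase.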